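The methoxy member: `C=C/[CH:8]=[N+:4](\C)[CH2-:5].CO[C:7]#[CH:3]>>C=C[C@@H:8]1[N:4](C)[CH2:5][C:7](OC)=[CH:3]1`

The methylthio member: `C=C/[CH:8]=[N+:4](\C)[CH2-:5].CS[C:7]#[CH:3]>>C=C[C@H:8]1[N:4](C)[CH2:5][C:7](SC)=[CH:3]1`

The pair shown is made of two reactions of a single class: from left to right as drawn, a 1,3-dipolar cycloaddition of an azomethine ylide to an alkyne each time.

The methoxy member carries a methoxy group on C7 where the methylthio member carries a methylthio group; that is the single change between the two, and it puts oxygen in one and sulfur in the other as the atom attached to C7. On the left-hand side of each stand two molecules. One is the azomethine ylide, a chain of C8, N4 and C5 with a double bond between C8 and N4, a positive charge on N4 and a negative charge on C5. The other is the alkyne, with its triple bond between C3 and C7 and the changed group on C7. On the right-hand side stands one molecule with no formal charges, holding a ring of five atoms: C8, N4, C5, C7 and C3. Two bonds are new there, C8-C3 and C5-C7, and they close the ring. No bond is gone outright: C8-N4 drops to a single bond, and C3-C7, a triple bond on the left-hand side, is a double bond on the right-hand side. The changed group sits directly on C7 on both sides, so it stands on an atom whose bonds change: on the left-hand side C7 is one end of the triple bond, and on the right-hand side it holds the new bond to C5 and one end of the double bond.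

Which member has the lower, that is the more negative, reaction energy is said only for differences above 1.0 kcal/mol; the same structures, those optimised at B3LYP-D3(BJ)/def2-SVP, are used at both levels; one definition serves both members: right-hand side less left-hand side, taken between the separate, relaxed molecules of the two sides; gas phase and electronic energy are common to the four reaction energies.

The methoxy member has a reaction energy of -81.7 kcal/mol at B3LYP/def2-SVP, the methylthio member one of -73.2 kcal/mol; the two differ by 8.5 kcal/mol, with the methoxy member the lower.

At B3LYP-D3(BJ)/def2-SVP the reaction energy of the methoxy member is -87.9 kcal/mol and that of the methylthio member -80.3 kcal/mol: the methoxy member is lower in reaction energy by 7.6 kcal/mol.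

The difference, the methylthio member's reaction energy less the methoxy member's, is itself a reaction energy: that of a formal exchange, the methylthio member's reaction run forwards and the methoxy member's run backwards.

Putting B3LYP-D3(BJ)/def2-SVP in place of B3LYP/def2-SVP shifts the methoxy member's reaction energy by -6.2 kcal/mol and the methylthio member's by -7.1 kcal/mol; the difference was +8.5 kcal/mol and becomes +7.6 kcal/mol: a change of 0.9 kcal/mol.

From 374 reactions of this class 545 pairs were formed and counted: 0.6 kcal/mol is the median size of a difference's change, 7.2 kcal/mol that of a reaction energy's shift; in eight pairs out of ten the change is 1.1 kcal/mol or less; a lower member can be named at B3LYP/def2-SVP in 483 pairs: at B3LYP-D3(BJ)/def2-SVP the same member is lower in 462, the other in none, and the call is too close in 21; that count includes this pair.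

In the case of one more pair from this class, the difference at B3LYP/def2-SVP serves as the estimate at B3LYP-D3(BJ)/def2-SVP, to within 1.1 kcal/mol eight times out of ten; in 462 of the 483 ranked pairs the lower member stays the same; the 0.6 kcal/mol of a difference compares with 7.2 kcal/mol for a reaction energy on its own: at least double; the accuracy of either level is not what these counts test.

This pair's own difference changes by 0.9 kcal/mol between the two settings, within the rule's 1.1 kcal/mol; the ranking is the same both times: the methoxy member lies lower at B3LYP/def2-SVP and at B3LYP-D3(BJ)/def2-SVP.

How often such an estimate holds was counted on some computed cases of the class; for further cases it may hold less often.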